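`N#C[C:5]#[N+:3][O-:7].C[C:6]1=[CH:9]CCCC1=O>>C[C@:6]12C(=O)CCC[C@H:9]1[O:7][N:3]=[C:5]2C#N`

`N#C[C:5]#[N+:3][O-:7].O=C1CCC[CH:9]=[C:6]1Cl>>N#C[C:5]1=[N:3][O:7][C@H:9]2CCCC(=O)[C@@:6]12Cl`

As drawn, from left to right, either reaction is a 1,3-dipolar cycloaddition of a nitrile oxide to an alkene.

What stays the same in both reactions is the nitrile oxide, an open chain in which a cyano group is bonded to C5, C5 is triply bonded to N3, and N3 is bonded to O7, with a formal positive charge on N3 and a formal negative charge on O7. Its partner in both cases is a cyclohexenone, a six-membered ring with a ketone. The ring double bond C6-C9 stands next to that ketone: C6 is bonded to the carbonyl carbon, and C9 carries one hydrogen. Two bonds form in each reaction, C5-C6 and O7-C9, and no bond breaks as drawn. C6-C9 drops to a single bond, and the triple bond C5-N3 becomes a double bond. The one group that is changed sits on C6, an atom of the new bond C5-C6: a methyl group in the methyl member, a chlorine atom in the chloro member. Each product is a fused bicycle. A new five-membered ring of C5, N3, O7, C9 and C6 shares C6-C9 with the six-membered ring, which keeps its ketone. The cyano group stays on C5, and the changed group stands on C6 at the ring fusion.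

A gap is called only where it is larger than 1.0 kcal/mol; one set of geometries, from B3LYP-D3(BJ)/def2-SVP, serves both kinds of energy, and the harmonic frequencies come from there too; the barriers are given at B3LYP-D3(BJ)/def2-SVP, in the gas phase, all of them; a barrier means, for both members, the height above the separated molecules; zero-point-corrected means that the zero-point energy of the harmonic vibrations is added to the electronic energy. The methyl member's barrier stands at 9.4 kcal/mol and the chloro member's at 10.7 kcal/mol in electronic energy: the two lie 1.3 kcal/mol apart, and the methyl member has the lower barrier. In the zero-point-corrected energy one finds a barrier of 9.4 kcal/mol for the methyl member and of 10.6 kcal/mol for the chloro member; the methyl member's is the lower by 1.2 kcal/mol. Between electronic energy and the zero-point-corrected energy the two barriers move by 0.0 kcal/mol (the methyl member) and -0.1 kcal/mol (the chloro member); the gap, the chloro member's barrier less the methyl member's, goes from +1.3 kcal/mol to +1.2 kcal/mol: a move of 0.1 kcal/mol. With 781 pairs of 884 reactions of this class counted, the sizes of the moves have these medians: 0.8 kcal/mol for a barrier, 0.2 kcal/mol for a gap; for eight of ten gaps the move is 0.4 kcal/mol or less; 445 of the pairs have a gap that is called in electronic energy: in the zero-point-corrected energy the order is kept in 422 of these, turned round in none and too close to call in 23; this pair is among those counted. Should a further pair of this class come up, the gap in the zero-point-corrected energy is usually found within 0.4 kcal/mol of the gap in electronic energy; against a gap's 0.2 kcal/mol, a barrier's own median move is 0.8 kcal/mol: twice as much or more; how true the harmonic treatment is lies outside these numbers. Worked on this pair: a move of 0.1 kcal/mol, within the allowance of 0.4 kcal/mol; the methyl member has the lower barrier in electronic energy and in the zero-point-corrected energy alike: the order holds.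

How often such an estimate holds was counted on some computed cases of the class; for further cases it may hold less often.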